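Read the structures before anything else: `CC[N@H+:2](Cc1cn(Cc2ccccc2)c2ccccc12)[C@@:4](C)(Oc1ccccc1)[O-:7].[nH:1]1[c:9](=[O:10])cccc1>>c1c(Cn2cc(c3ccccc23)C[N:2](CC)[C@@:4](C)(Oc2ccccc2)[OH:7])cccc1.[c:9]1([OH:10])[n:1]cccc1`. In the substrate, N2 bears H2, an ethyl group and a methylene group on a benzyl-bearing indole, and it is bonded to C4. C4 bears a methyl group, a phenoxy group and O7. N2 has a formal positive charge and O7 a formal negative one. In the pyridone, N1 bears H1 and is bonded to C9, which bears the carbonyl oxygen O10. On the product side, the former H1 sits on O7 and the former H2 sits on O10. Two bonds form, O7-H1 and H2-O10, and two break, N2-H2 and N1-H1. The drawing shows a proton relay by way of 2-pyridone that turns a zwitterionic tetrahedral adduct into the neutral one.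

What has to be known? Where does each hydrogen stand between its two neighbours at the transition state? How much bond does each of them carry there? Do the bonds at C4 and C9 change as well? And how high is the barrier?

Take H1. Its bond to N1 shows N1-H1 at 1.04 Å at the start of the path, and the saddle point has an N1-H1 length of 1.37 Å at the transition state. Its new bond to O7 shows an O7-H1 distance of 1.14 Å in the transition structure, beside O7-H1 at 0.99 Å at the path's end. Now take H2. Its bond to N2 shows an N2-H2 distance of 1.04 Å at the start of the path, and the saddle point has N2-H2 at 1.10 Å in the transition state. Its new bond to O10 shows H2-O10 at 1.48 Å at the saddle, beside an H2-O10 distance of 1.00 Å in the path's last minimum.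

Lengths are one measure; what do the bond orders say? Here GFN2-xTB yielded the Wiberg bond orders. Around H1, the calculation shows an N1-H1 bond order of 0.33 at the saddle point and an O7-H1 bond order of 0.53. Around H2, the saddle point has an N2-H2 bond order of 0.69 and an H2-O10 bond order of 0.19. What about the heavy atoms? At C4 there is a C4-O7 bond order of 1.13, with an N2-C4 bond order of 0.82. In the pyridone ring, the same structure has an O10-C9 bond order of 1.37.

That leaves the energies. For these, barriers count from the reactant-side minimum, in gas-phase electronic energy, unless noted; at the start of the path the molecules lie together as one complex. Both energies and geometries rest on a neural network potential named OrbMol v2. The step has a barrier of 5.9 kcal/mol. How do its two sides compare? The calculation assigns them a -0.1 kcal/mol reaction energy, between the path's two minima, the products lying together as one complex. The path began from one initial conformer. The potential imitates ωB97M-V/def2-TZVPD. The energy of the saddle point was lowered by three tenths of a kcal/mol, a shift fitted to DFT on related steps.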